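What the drawing offers at the outset is the set of groups on and next to the reacting atoms: `[N-:6]=[N+:8]=[O:3].COC(=O)C1=CC(=O)[CH:4]=[CH:1]C1=O>>COC(=O)C1=CC(=O)[C@@H:4]2[N:6]=[N:8][O:3][C@@H:1]2C1=O`. The step drawn here, read from left to right, is a 1,3-dipolar cycloaddition of nitrous oxide to an alkene.

The alkene partner is a six-membered ring of carbon atoms with two ketone carbonyl groups opposite each other and two carbon-carbon double bonds. The reacting one is C1-C4. C1 and C4 each carry one hydrogen, and each is joined to a ring carbonyl carbon, with one carbonyl on either side of the alkene. The two ends differ one atom beyond those carbonyls. The carbonyl carbon beside C1 is attached to the ring carbon bearing the methyl ester group, while the carbonyl carbon beside C4 is attached to the hydrogen-bearing carbon at the other end of the second ring double bond. Nitrous oxide is an unbranched chain of three atoms, N6, N8 and O3, with N8 in the centre. It is drawn with double bonds to both sides, a formal positive charge on N8 and a formal negative charge on N6.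

Two bonds form: O3-C1 joins the terminal oxygen to one alkene carbon, and N6-C4 joins the terminal nitrogen to the other. O3-N8 drops to a single bond, and C1-C4 drops to a single bond. At the saddle point the reacting atoms form a ring of five atoms.

New in the product is a five-membered ring of C1, C4, N6, N8 and O3, fused at C1-C4 to the six-membered ring, with a double bond between N6 and N8 and neutral atoms throughout. C1 now bears O3 and C4 bears N6, and each of the two carbons is drawn as a stereocentre that keeps its hydrogen.

Gas phase, electronic energies, barriers from the separated molecules; the geometries come from B3LYP-D3(BJ)/def2-SVP. From B3LYP-D3(BJ)/def2-SVP to ωB97M-V/def2-TZVP this step's barrier goes from 25.7 kcal/mol to 29.5 kcal/mol: by +3.8 kcal/mol. Eight of ten of the 75 steps of its class computed alike show a move between +3.8 kcal/mol and +5.8 kcal/mol, with a median of +4.9 kcal/mol: this step lies at the lower edge of that span. The barrier at B3LYP-D3(BJ)/def2-SVP with the class's median added came within 1.1 kcal/mol of the barrier at ωB97M-V/def2-TZVP in eight of ten or more of these steps: allow for as much on a next step of the class. For this step too the sum came within the allowance: 30.6 kcal/mol, 1.1 kcal/mol from its barrier at ωB97M-V/def2-TZVP; with nothing added the two barriers lie 3.8 kcal/mol apart; this step is itself among the 75 steps counted.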